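The reaction is drawn as `C[S@:2](=O)[O:4][CH2:6][C:8]#[C:1]c1ccccc1>>C[S@:2](=O)(=[O:4])[C:1](c1ccccc1)=[C:8]=[CH2:6]`, and the groups on the reacting atoms can be read off directly. A phenyl group sits on C1, one end of the triple bond C1-C8. C8 is joined to the methylene carbon C6, and C6 carries O4. O4 links the chain to the sulfur S2, which also bears a methyl group and a second oxygen. On the right, S2 carries the methyl group, both oxygens and C1. C1 keeps its phenyl group and is doubly bonded to C8, which is doubly bonded to C6, now a methylene end. As drawn, C1-S2 forms and C6-O4 breaks. C8-C6 gains double-bond character, and O4-S2 rises to a double bond. C1-C8, a triple bond on the left, is a double bond on the right. The step drawn here, read from left to right, is a [2,3] rearrangement of a propargyl sulfinate to an allenyl sulfone.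

The saddle point and the minima on both sides were optimised at B3LYP-D3(BJ)/def2-SVP, and every other level named below is a single point on those geometries. At that saddle point the reacting atoms form a ring of five atoms. What happens to the barrier of this one saddle point on going to each other level? How high is the barrier at each of them? What follows concerns these levels and this step alone, and it ranks no level above another.

Unless something else is named, an energy here is an electronic energy at B3LYP-D3(BJ)/def2-SVP in the gas phase, and a barrier is counted from the reactant at its lowest located minimum. The shifts come first, taken one functional after another and, within each, one basis set after another. Going from B3LYP-D3(BJ)/def2-SVP to B3LYP/def2-SVP//B3LYP-D3(BJ)/def2-SVP, in electronic energy in the gas phase, raises the barrier, counted from the reactant at its lowest located minimum, by 3.9 kcal/mol. With the basis set changed, going from B3LYP-D3(BJ)/def2-SVP to B3LYP-D3(BJ)/def2-TZVP//B3LYP-D3(BJ)/def2-SVP, in electronic energy in the gas phase, lowers the barrier, counted from the reactant at its lowest located minimum, by 5.7 kcal/mol. Turning to a second functional on the original basis set, going from B3LYP-D3(BJ)/def2-SVP to PBE0-D3(BJ)/def2-SVP//B3LYP-D3(BJ)/def2-SVP, in electronic energy in the gas phase, lowers the barrier, counted from the reactant at its lowest located minimum, by 4.2 kcal/mol. With the basis set changed here too, going from B3LYP-D3(BJ)/def2-SVP to PBE0-D3(BJ)/def2-TZVP//B3LYP-D3(BJ)/def2-SVP, in electronic energy in the gas phase, lowers the barrier, counted from the reactant at its lowest located minimum, by 10.3 kcal/mol. A third functional closes the series: going from B3LYP-D3(BJ)/def2-SVP to M06-2X/def2-TZVP//B3LYP-D3(BJ)/def2-SVP, in electronic energy in the gas phase, lowers the barrier, counted from the reactant at its lowest located minimum, by 1.7 kcal/mol.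

The barriers themselves take the same order, beginning at the level of the geometries. The starting point is a barrier in electronic energy above the reactant at its lowest located minimum at B3LYP-D3(BJ)/def2-SVP in the gas phase that comes to 34.0 kcal/mol. Next comes a barrier in electronic energy above the reactant at its lowest located minimum at B3LYP/def2-SVP//B3LYP-D3(BJ)/def2-SVP in the gas phase that comes to 37.9 kcal/mol. The calculation then has a barrier in electronic energy above the reactant at its lowest located minimum at B3LYP-D3(BJ)/def2-TZVP//B3LYP-D3(BJ)/def2-SVP in the gas phase that comes to 28.3 kcal/mol. The second functional brings a barrier in electronic energy above the reactant at its lowest located minimum at PBE0-D3(BJ)/def2-SVP//B3LYP-D3(BJ)/def2-SVP in the gas phase that comes to 29.8 kcal/mol. Beside it stands a barrier in electronic energy above the reactant at its lowest located minimum at PBE0-D3(BJ)/def2-TZVP//B3LYP-D3(BJ)/def2-SVP in the gas phase that comes to 23.7 kcal/mol. Last comes a barrier in electronic energy above the reactant at its lowest located minimum at M06-2X/def2-TZVP//B3LYP-D3(BJ)/def2-SVP in the gas phase that comes to 32.3 kcal/mol.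

One question remains, and it leaves the saddle point for the two ends of the step: what separates the propargyl sulfinate from the allenyl sulfone in energy? In the same order of levels, the calculation opens with a 1.7 kcal/mol reaction energy in electronic energy between the separate, relaxed molecules of the two sides at B3LYP-D3(BJ)/def2-SVP in the gas phase and then has a 5.9 kcal/mol reaction energy in electronic energy between the separate, relaxed molecules of the two sides at B3LYP/def2-SVP//B3LYP-D3(BJ)/def2-SVP in the gas phase. Next come a -11.8 kcal/mol reaction energy in electronic energy between the separate, relaxed molecules of the two sides at B3LYP-D3(BJ)/def2-TZVP//B3LYP-D3(BJ)/def2-SVP in the gas phase and a -1.9 kcal/mol reaction energy in electronic energy between the separate, relaxed molecules of the two sides at PBE0-D3(BJ)/def2-SVP//B3LYP-D3(BJ)/def2-SVP in the gas phase. The series ends with a -14.6 kcal/mol reaction energy in electronic energy between the separate, relaxed molecules of the two sides at PBE0-D3(BJ)/def2-TZVP//B3LYP-D3(BJ)/def2-SVP in the gas phase and a -7.3 kcal/mol reaction energy in electronic energy between the separate, relaxed molecules of the two sides at M06-2X/def2-TZVP//B3LYP-D3(BJ)/def2-SVP in the gas phase.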